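`C[C@@H]1CCOc2ccc([C:4](C(Cl)Cl)=[O:2])cc21.[RuH2:5]<-1<-2(<-[C-]#[O+])<-[P](CC[NH:3]2CC[P]1(c1ccccc1)c1ccccc1)(c1ccccc1)c1ccccc1`

The methyl-bearing chroman ring, the dichloromethyl group on C4, the carbon monoxide and the pincer around Ru5 stay the same on both sides of this step: `C[C@@H]1CCOc2ccc([C:4](C(Cl)Cl)=[O:2])cc21.[RuH2:5]<-1<-2(<-[C-]#[O+])<-[P](CC[NH:3]2CC[P]1(c1ccccc1)c1ccccc1)(c1ccccc1)c1ccccc1>>C[C@@H]1CCOc2ccc([C@@H:4](C(Cl)Cl)[O-:2])cc21.[RuH+:5]<-1<-2(<-[P](CC[NH:3]2CC[P]1(c1ccccc1)c1ccccc1)(c1ccccc1)c1ccccc1)<-[C-]#[O+]`

The step is a hydride transfer from ruthenium to a carbonyl carbon, which gives an ion pair. The two molecules lie together as one complex at the start. The source of both energies and geometries is a neural network potential, OrbMol v2. At the start Ru5 bears carbon monoxide and an amine pincer with two diphenylphosphino arms. Ru5 holds a second hydride as well as H5. By the drawing, C4-H5 forms while Ru5-H5 breaks.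

The forecaster had the structures, the type of step, the method and a remark on the start, and no number. The forecaster judged the metal soft and electron-rich, with the second hydride or a like donor loosening H5, and it reasoned that Ru5-H5 would give way easily. It regarded the ketone as an unusually good acceptor, as the chlorines on the neighbouring carbon draw electron density from C4 and steady the growing alkoxide, with only a slight push back from the ether-bearing aryl ring. It expected H3 to form a hydrogen bond to O2 that tightened as charge gathered there, and it reasoned that this shared work of metal and amine would pay for most of the charge separation, even in the gas phase. It predicted a low barrier, reasoning that the start already held that hydrogen bond, which the climb could not win a second time, and it allowed a little extra for crowding between the phenyl groups and the dichloromethyl group. It pictured a tight ion pair at the end, with opposite charges held close and O2 perhaps drawn toward the electron-poor metal, and it judged the step about level in energy, tipped slightly downhill by the activated ketone. From that tendency it expected an early top, with H5 still far from C4 and its bond to Ru5 only a little stretched.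

C4-H5 is 1.76 Å at the top, and Ru5-H5 is 1.76 Å at the top. At the top the angle Ru5-H5-C4 comes to 145°. O2-C4 is 1.23 Å at the top, and at the top Ru5-N3 comes to 2.18 Å. O2···H3 is 1.94 Å at the top, and N3-H3 stands at 1.03 Å at the top. At the top the angle N3-H3-O2 comes to 148°. The forecast can now be read against these lengths. For C4-H5 at the transition state the guess came to 1.70 Å, 0.06 Å too short, and the forecast of 1.80 Å for Ru5-H5 at the saddle point was 0.04 Å too long. Bond lengths at the start and the end are left out, as too few were checked.

In the drawing of the finish, C4 has become a stereocentre bearing the former H5, O2, the aryl ring and the dichloromethyl group. The step ends at an ion pair, in which O2 is held by H3 on N3. At the end H5 still bridges to Ru5, although the drawing gives no bond.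

OrbMol v2 aims to copy ωB97M-V/def2-TZVPD, and a small network trained at this level on similar steps corrected the electronic energies. The electronic energies include no zero-point energy, and a hydrogen moves in this step. The scale is gas-phase electronic energy, from the starting form. The step carries an activation barrier of 2.5 kcal/mol. The start is one located arrangement of the partners, in one conformer, which need not be the lowest. Counted from the start, the final form is 6.4 kcal/mol lower. The final form stands behind a return barrier of 8.9 kcal/mol. In one direction, forward or back, the barrier lies near the error of the method. The guess for the barrier, 7.0 kcal/mol, was 4.5 kcal/mol too high. The guess for the end minus the start, -3.0 kcal/mol, ended up 3.4 kcal/mol too high.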